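Both members are allyl vinyl ethers, `[CH2:3]=[CH:6][O:8][C@@H:9]([CH:1]=[CH2:5])c1ccccc1` and `[CH2:3]=[CH:6][O:8][C@@H:9]([CH:1]=[CH2:5])C(F)(F)F`, and they differ only in the group on C9: phenyl in one, trifluoromethyl in the other. C9 is a reacting atom. It is bonded to O8, to the vinyl carbon C1 and to the varied group. In the rearrangement, written for the phenyl member as `c1ccc([C@@H:9]([O:8][CH:6]=[CH2:3])[CH:1]=[CH2:5])cc1>>c1ccc(/[CH:9]=[CH:1]/[CH2:5][CH2:3][CH:6]=[O:8])cc1`, O8-C9 breaks and C3-C5 forms. C9-C1 rises to a double bond and C6-O8 rises to a double bond, giving an aldehyde. C3-C6 drops to a single bond, as does C1-C5. The six reacting atoms form a ring with a chair shape at the transition state of each member. In the product the varied group stands on one end of the new alkene, `O=CCC/C=C/c1ccccc1` and `O=CCC/C=C/C(F)(F)F`.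

The forecaster reasoned that a group able to stabilise positive or radical character at C9 should ease the departure of O8. The phenyl ring was expected to conjugate with the emerging double bond and to spread whatever charge develops. The trifluoromethyl group was expected to pull density through the sigma framework, and it should offer no such help to the alkene. The forecaster thought that a styrene-type product would be anticipated in part at the transition state. From the structures one would therefore expect the phenyl member to have the easier climb.

As a convention for the energies, barriers are counted from the reactant at its lowest located minimum; unless something else is named they are given in electronic energy, in the gas phase, at M06-2X/def2-TZVP//B3LYP-D3(BJ)/def2-SVP. The calculation finds that the barrier in electronic energy above the reactant at its lowest located minimum at M06-2X/def2-TZVP//B3LYP-D3(BJ)/def2-SVP in the gas phase of the trifluoromethyl member and that of the phenyl member lie 0.9 kcal/mol apart, which counts as about the same. On the forecast, the blind forecast that the phenyl member would have the lower barrier does not hold: the barrier in electronic energy above the reactant at its lowest located minimum at M06-2X/def2-TZVP//B3LYP-D3(BJ)/def2-SVP in the gas phase for the phenyl member, 31.5 kcal/mol, and that for the trifluoromethyl member, 32.5 kcal/mol, are about the same.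

The transition states come next, and charges are IAO charges and bond orders are Wiberg bond orders in the IAO basis, at B3LYP-D3(BJ)/def2-SVP. The changed group stands on C9. The bond to ask about is O8-C9, set against C3-C5. The calculation gives that at the transition state of the phenyl member, O8-C9 is further along than C3-C5, and O8-C9 is further along than C3-C5 at the transition state of the trifluoromethyl member. On how evenly the six bonds change, the synchronicity at the transition state of the phenyl member, 0.60, is smaller than that at the transition state of the trifluoromethyl member, 0.74. The charge on the substituted carbon is the next question, and here the charge on C9 at the transition state of the phenyl member, 0.02 e, is more positive than that at the transition state of the trifluoromethyl member, -0.04 e. On the departing oxygen the calculation gives a charge of -0.43 e on O8 at the transition state of the phenyl member and a charge of -0.41 e on O8 at the transition state of the trifluoromethyl member. For the remaining quantities, the two members are about the same in the mean share of their change in bond order that the two forming and breaking bonds have made and the charge on C5, all at the transition state. As to the position along the path, the transition state is central in both members. At the end of the step, the reaction energy in electronic energy between the separate, relaxed molecules of the two sides at M06-2X/def2-TZVP//B3LYP-D3(BJ)/def2-SVP in the gas phase for the phenyl member, -18.1 kcal/mol, and that for the trifluoromethyl member, -18.9 kcal/mol, are about the same. At the level of the geometries themselves, the barrier in electronic energy above the reactant at its lowest located minimum at B3LYP-D3(BJ)/def2-SVP in the gas phase for the phenyl member, 24.5 kcal/mol, is lower than that for the trifluoromethyl member, 26.7 kcal/mol.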